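The bonds to be made and broken are read from `CN(C)C(=O)[CH2:2][C:4](=O)[CH:8]=[N+:3]=[N-:9]>>CN(C)C(=O)[CH2:2][CH:8]=[C:4]=O.[N:3]#[N:9]`: C2-C8 forms, C2-C4 breaks and C8-N3 breaks.

As drawn, from left to right, this step is a Wolff rearrangement.

What stands on the left? A single open-chain molecule. The carbonyl carbon of a dimethylamide group is bonded to the methylene carbon C2, and C2 is bonded to the ketone carbon C4. C4 is bonded in turn to C8, a carbon with one hydrogen that carries the diazo group. In that group C8 is double-bonded to N3, which has the formal positive charge, and N3 is double-bonded to N9, which has the formal negative charge.

What stands on the right? Two molecules. One is a ketene bearing the dimethylamide group on its chain. The other is molecular nitrogen, made up of N3 and N9.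

Which partners do the reacting atoms have on the right? C2 passes from C4 to C8, with its two hydrogens and the amide carbonyl carbon. C8 then has three neighbours: C2, its hydrogen and C4. C4-C8, drawn single on the left, rises to a double bond. C4 has just two neighbours, C8 and its oxygen, and is double-bonded to each. N3-N9 is drawn double on the left and triple on the right, and neither nitrogen has a formal charge there.

By reaction energy is meant the difference between the separate, relaxed molecules of the two sides; both levels are run on one set of geometries, from B3LYP-D3(BJ)/def2-SVP; all energies are electronic energies in the gas phase. The reaction energy of this step is -18.6 kcal/mol at B3LYP-D3(BJ)/def2-SVP, -30.2 kcal/mol at ωB97M-V/def2-TZVP: the reaction energy shifts by -11.6 kcal/mol. For this class (110 counted steps), shifts run from -12.1 kcal/mol to -10.9 kcal/mol in eight cases of ten, with a median of -11.2 kcal/mol; among those counted, this step lies inside that span. For a further step of this class, take 11.2 kcal/mol off the value at B3LYP-D3(BJ)/def2-SVP, and the result estimates that step's reaction energy at ωB97M-V/def2-TZVP, allowing 0.9 kcal/mol, as far as that span reaches from the median; the margin is on the shift between the two levels alone, not on how accurate either level is. This step by the rule: -18.6 kcal/mol less 11.2 kcal/mol comes to -29.8 kcal/mol, against -30.2 kcal/mol at ωB97M-V/def2-TZVP, 0.4 kcal/mol away, inside the margin.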